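Let us put two things on the board: `O=[CH:11][c:10]1cnc[nH:4]1>>O=[c:11]1[cH:10]cnc[nH:4]1`, and below it `C[CH2:7][N:8]1[CH2:6][C@H:9]1C>>C[CH2:7][CH2:6]/[N:8]=[CH:9]/C`. We call the top line the first reaction and the bottom line the second reaction, and we keep these names to the end. They share no molecule, and each line has one species on the left and one on the right.

We start with the top line. What goes in is `O=[CH:11][c:10]1cnc[nH:4]1`, an imidazole with a formyl group on it. The ring has five members, two of them nitrogen. One nitrogen, N4, bears a hydrogen; the other bears none. C10 is the ring carbon next to N4, and it carries the formyl carbon C11. C11 holds the oxygen by a double bond and also holds the hydrogen H11. We count the bonds to hydrogen while we are here: H11 on C11, one hydrogen on each of the two remaining ring carbons, and one on N4, four bonds to hydrogen.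

Now the changes. C11-H11 breaks and C10-H11 forms, and the hydrogen ends on the neighbouring carbon. C10-N4 breaks and C11-N4 forms, and C11 ends between the two atoms that were joined. Two bonds form and two break. The reacting atoms H11, C11, C10 and N4 close a ring of four at the saddle point. What comes out is `O=[c:11]1[cH:10]cnc[nH:4]1`. The ring of the product has six members, the old formyl carbon among them, and the oxygen still sits on that carbon by a double bond. We have a ring expansion on the board. The aldehyde is gone; in its place stands a ring carbonyl next to the nitrogen that bears hydrogen, and C10 holds the former H11 where it held N4.

Each barrier is counted from the minimum at the reactant end of the path; all stand at ωB97M-V/def2-TZVP on geometries from B3LYP-D3(BJ)/def2-SVP in the gas phase. A frequency calculation at B3LYP-D3(BJ)/def2-SVP gives the zero-point and thermal terms; the temperature is 298.15 K. The barrier of the first reaction, kind by kind, in kcal/mol: 90.3 (electronic energy), 85.3 (with zero-point energy), 85.8 (enthalpy), 84.4 (free energy, harmonic, 1 atm), 84.6 (free energy, low modes after Grimme, 1 M).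

The bottom line begins with `C[CH2:7][N:8]1[CH2:6][C@H:9]1C`, an aziridine. Its ring has three members, one nitrogen and two carbons. N8 carries an ethyl group through the methylene C7. C6 is the ring methylene, and C9 is the ring carbon that carries a methyl group and one hydrogen. Every hydrogen here sits on carbon: three on each of the two methyl groups, two on C7, two on C6 and one on C9, eleven bonds to hydrogen.

C7-N8 breaks and C7-C6 forms: the ethyl group leaves the nitrogen and lands on the ring methylene. C6-C9 breaks, and the small ring is open; N8-C9 rises to a double bond. One bond forms and two break. The reacting atoms C7, C6, C9 and N8 form a ring of four at the saddle point. The product is `C[CH2:7][CH2:6]/[N:8]=[CH:9]/C`, an open-chain imine. On one side of the nitrogen stands a propyl chain, built from the old ethyl group and C6. On the other side stands the double bond to C9, which keeps its methyl group and its hydrogen. We have a ring opening on the board, and every hydrogen ends on the carbon where it was drawn at the start.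

The second reaction's barrier in kcal/mol: electronic energy 91.9; with zero-point energy 89.4; enthalpy 89.4; free energy (harmonic, 1 atm) 89.5; free energy (low modes after Grimme, 1 M) 89.5. Moving the standard state from 1 atm to 1 M leaves both free-energy barriers as they are: in each reaction one species goes in and one saddle point comes out. What is left of the last step once the standard state is set aside, +0.2 in the first reaction and 0.0 kcal/mol in the second, is the low modes' treatment after Grimme.

Now we hold the two drawings next to each other. In both, a group shifts from one atom to its neighbour while a ring bond is given up, and in both the reacting atoms close a ring of four. The differences are many. The top line turns a five-membered ring into a six-membered one; the bottom line opens a three-membered ring to a chain. The molecule on top has oxygen, two nitrogens and an unsaturated ring; the one at the bottom is saturated, has a single nitrogen, and shows a double bond only on the product side. What shifts is a hydrogen on top and an ethyl group at the bottom. Read off the drawings, one or more of the bonds that form or break in the first reaction end at a hydrogen atom, in the second reaction none does; both start from one molecule and end as one.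

For the formyl hydrogen that goes from C11 to C10, the first reaction's zero-point step, -5.0 kcal/mol, lies between the first and the last tenth of the 830 reactions from one molecule, where a hydrogen goes from carbon to carbon: median -3.7, first and last tenth -5.2 and -2.7 kcal/mol. In the aziridine an ethyl group shifts and every hydrogen stays where it is drawn, and the second reaction's zero-point step, -2.5 kcal/mol, lies between the first and the last tenth of the 2,894 reactions from one molecule with no hydrogen among the atoms whose bonds form or break, whose changing bonds close a ring of four: median -1.9, first and last tenth -3.3 and -0.8 kcal/mol. Set the imidazole beside the aziridine: zero-point energy shifts the first reaction's barrier by -5.0 and the second reaction's by -2.5 kcal/mol; 2.5 kcal/mol lies between the two steps, and the lower one is the first reaction's. With the hydrogens counted off the drawings, above 2,500 cm-1 the first reaction has four modes in the reactant and three at the saddle point, the second eleven and eleven; in both the first count equals the number of bonds to hydrogen atoms. C11-H11 is the bond to hydrogen that breaks, and of the two zero-point steps the modes above 2,500 cm-1 give -4.7 in the first reaction and +0.1 kcal/mol in the second, 4.8 kcal/mol apart, the lower in the first reaction; all other modes together give -0.3 in the first and -2.6 kcal/mol in the second. Hydrogen moves in one drawing and stays put in the other; as in 79 of 100 pairs of this kind, the reaction with a hydrogen among the atoms whose bonds form or break has the lower zero-point step. The modes above 2,500 cm-1 are the stretches of the bonds to hydrogen; in the first reaction the hydrogen whose bond breaks has no such stretch at the saddle point, and that stretch's zero-point energy comes off the barrier. Back to the ring expansion and the ring opening, side by side: the second reaction's barrier is the higher in both: by 1.6 kcal/mol in electronic energy and by 4.9 kcal/mol in free energy (low modes after Grimme, 1 M), a gap wider by 3.3 kcal/mol.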